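`C=CC[N+:6](=[CH2:5])[O-:1].C[C:7](C)=[CH2:8]`

Start with the ring of reacting atoms that you will meet at the saddle point: five atoms, O1, N6, C5, C8 and C7. Find them in the reaction as drawn: `C=CC[N+:6](=[CH2:5])[O-:1].C[C:7](C)=[CH2:8]>>C=CC[N:6]1[CH2:5][CH2:8][C:7](C)(C)[O:1]1`. As drawn, from left to right, this step is a 1,3-dipolar cycloaddition of a nitrone to an alkene.

What do you have on the left? One molecule is the nitrone. Its N6 carries a formal positive charge, its O1 carries a formal negative charge, and N6 is double-bonded to the methylene carbon C5. N6 also carries an allyl group. The other molecule is the alkene, with a double bond between the methylene carbon C8 and C7, and C7 carries two methyl groups.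

Which bonds form? Two of them: C5-C8 joins the two methylene carbons, and O1-C7 joins the nitrone oxygen to the alkene carbon with the methyl groups. And the double bonds? C5-N6 drops to a single bond, and so does C8-C7. What stands on the right? One neutral molecule with a new ring, in which N6 bears the allyl group and no formal charge, and C7 bears O1 and the two methyl groups.

In this class two molecules meet at the saddle point; level, geometries and harmonic frequencies: B3LYP-D3(BJ)/def2-SVP, gas phase; both barriers count from the separated molecules. The energy that vibrations keep at absolute zero, the zero-point energy, differs between starting point and saddle point: that difference is added to the electronic barrier. In electronic energy the barrier is 6.7 kcal/mol, with zero-point energy 8.1 kcal/mol: this step's correction comes to +1.4 kcal/mol. 319 steps of the class are counted: their median correction is +1.6 kcal/mol, and four of five run from +1.2 kcal/mol to +1.9 kcal/mol; this step's correction lies inside that range. An estimate for a further step of the class: its electronic barrier and 1.6 kcal/mol on top, give or take 0.4 kcal/mol; at least four counted steps in five bear that out. Here: 8.3 kcal/mol by the sum, 8.1 kcal/mol by the calculation: 0.2 kcal/mol apart, inside the margin.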